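The reaction as drawn is `O=S(=O)(Oc1ccc([CH:4]=[O:6])cc1Br)c1ccc2ccccc2c1.C/[CH:7]=[CH:1]/[N:9]1CCC[C@H]1C(=O)[OH:5]>>C[C@@H:7]([C@H:4](c1ccc(OS(=O)(=O)c2ccc3ccccc3c2)c(Br)c1)[OH:6])/[CH:1]=[N+:9]1\CCC[C@H]1C(=O)[O-:5]`. The aldehyde carbon C4 sits on a benzene ring that also carries a bromine atom and, through an oxygen, a naphthalenesulfonate group. In the other partner C7 bears a methyl group and is double-bonded to C1. C1 is bonded to N9, the nitrogen of a five-membered ring, and the ring carbon next to N9 carries the carboxylic acid group, in which O5 holds H5.

Which bonds change between the two sides? C4-C7 and O6-H5 are new bonds, and H5-O5 breaks. C1-C7 drops to a single bond, N9-C1 rises to a double bond, and O6-C4 drops to a single bond. The reaction is an addition of a proline enamine to an aldehyde.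

How high is the barrier of this step? For the numbers in this text, the measure is electronic energy in the gas phase, the zero the separated molecules, where nothing else is named. The neural network potential OrbMol v2 gave energies and geometries alike. The calculation gives a barrier that comes to 2.6 kcal/mol in electronic energy above the separated molecules. Only one starting conformer was followed.

Does that number stay the same in another kind of energy? In the treatment of low modes after Grimme, each vibration's entropy lies between that of a harmonic oscillator and that of a free rotor, the softer the vibration, the closer to the rotor, while zero-point energy and enthalpy stay harmonic. Free energy (298 K, 1 atm, low modes after Grimme) in place of electronic energy raises the barrier, counted from the separated molecules, by 16.1 kcal/mol. Most of that rise is the price of joining two freely moving molecules into one. The same saddle point then shows a barrier that comes to 18.7 kcal/mol in free energy above the separated molecules.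

From where is the barrier counted? Beside the separated molecules stands the pair that the two partners form. Here the calculation has a barrier that comes to 13.0 kcal/mol in electronic energy above the complex of the two partners. Counted from the complex of the two partners the barrier in electronic energy is 10.4 kcal/mol higher than counted from the separated molecules. The free-energy counterpart is a barrier that comes to 14.2 kcal/mol in free energy above the complex of the two partners.

What stands on the product side? There O6 and H5 form a hydroxyl group on C4, N9 bears a formal positive charge, and O5 bears a formal negative charge. The step has a reaction energy that comes to 1.4 kcal/mol in electronic energy between the minima at the two ends of the path (a count from the complex of the reactants, not from the separated molecules). The potential was trained to reproduce ωB97M-V/def2-TZVPD. The energy of the saddle point was lowered by three tenths of a kcal/mol, a correction fitted to DFT on steps of this kind.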